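`c1coc(-c2cc[c:7]([N:4]=[N+:9]=[N-:2])[n:5]c2)n1>>c1coc(-c2cc[c:7]3[n:4][n:9][n:2][n:5]3c2)n1`

`CC(=O)N(C)c1cc[c:7]([N:4]=[N+:9]=[N-:2])[n:5]c1>>CC(=O)N(C)c1cc[c:7]2[n:4][n:9][n:2][n:5]2c1`

The two reactions drawn here belong to one class: read from left to right, each is an azide-tetrazole ring closure.

What stays the same in both: a pyridine ring with an azide chain on C7, the ring carbon next to the ring nitrogen N5. The chain runs N4, N9, N2, with N4 on C7, a formal plus charge on N9 and a formal minus charge on the end atom N2. In the oxazol-2-yl member and the acetyl(methyl)amino member alike, N5-N2 forms, and no bond breaks as drawn. C7, N4, N9, N2 and N5 then make up a closed ring, and the formal charges are gone. That new ring has five members, four of them nitrogen. Each product is a tetrazole fused to the pyridine ring, the two rings sharing C7 and N5.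

The one change sits on the ring carbon opposite C7, with one unsubstituted ring carbon between it and N5. That carbon gains no bond, loses none, and is bonded to no reacting atom. The oxazol-2-yl member has an oxazole ring there, joined through the carbon between its oxygen and nitrogen. The acetyl(methyl)amino member has an amide nitrogen there, carrying a methyl and an acetyl group.

Two barriers that lie 1.0 kcal/mol or less apart count as too close to call; the geometries come from the gas phase for both media; all barriers here are electronic energies from one level, B3LYP-D3(BJ)/def2-SVP; either member's barrier starts from the reactant at its lowest located minimum.

The barriers in the gas phase are 20.8 kcal/mol for the oxazol-2-yl member and 22.3 kcal/mol for the acetyl(methyl)amino member; between the two lies a gap of 1.5 kcal/mol, the oxazol-2-yl member being the lower.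

The oxazol-2-yl member's barrier stands at 19.7 kcal/mol and the acetyl(methyl)amino member's at 20.2 kcal/mol in a conductor-like polarizable continuum model of acetonitrile; with 0.5 kcal/mol between the two, the barriers are too close to call.

With the change of medium the oxazol-2-yl member's barrier moves by -1.1 kcal/mol and the acetyl(methyl)amino member's by -2.1 kcal/mol; the acetyl(methyl)amino member's barrier less the oxazol-2-yl member's makes a gap of +1.5 kcal/mol before the change and of +0.5 kcal/mol after, a move of 1.0 kcal/mol.

Across 424 counted pairs of 368 reactions in this class, a gap moves by 0.3 kcal/mol in the median where a barrier moves by 1.0 kcal/mol (sizes alone), and by 0.5 kcal/mol or less in eight pairs of ten; of the 82 pairs whose gap is called in the gas phase, the order is kept in the conductor-like model of acetonitrile by 59, turned round by none and too close to call for 23; the count holds this pair too.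

Should a further pair of this class come up, the estimate of the gap in the conductor-like model of acetonitrile is the gap in the gas phase, to within 0.5 kcal/mol in eight cases of ten; against a gap's 0.3 kcal/mol, a barrier's own median move is 1.0 kcal/mol: twice as much or more; what is counted is how the change of medium carries through a pair, not the error of the continuum model.

Worked on this pair: a move of 1.0 kcal/mol, beyond the 0.5 kcal/mol that eight of ten keep; the pair's order, called in the gas phase, comes too close to call in the conductor-like model of acetonitrile.

How often such an estimate holds was counted on some computed cases of the class; for further cases it may hold less often.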